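In `O=[C:1]1[CH:2]=[CH:5][C@@H:9]1F>>O=[C:1]=[CH:2]/[CH:5]=[CH:9]/F` the bond that has to break is C1-C9. No bond forms between atoms that were apart. C1-C2 rises to a double bond, C5-C9 rises to a double bond, and C2-C5 drops to a single bond. The step drawn here, read from left to right, is an electrocyclic ring opening of a cyclobutenone to a vinylketene.

Reading the drawing as a synthetic chemist does, the left side is a four-membered ring of C1, C2, C5 and C9, with the carbonyl oxygen on C1 and the fluorine on C9. On the right the chain is open, with the oxygen and the fluorine on the same two carbons, now at the two ends of the chain. What I want from a calculation is a height for this step, and a sense of how much that height depends on the level behind it.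

The saddle point and the minima on both sides were optimised at B3LYP-D3(BJ)/def2-SVP. Every other level here is a single point on those structures. How high is the barrier at the level of the geometry? How high is it at each of the others? And what does the step release or cost from end to end?

Unless something else is named, an energy here is an electronic energy at B3LYP-D3(BJ)/def2-SVP in the gas phase and a barrier is counted from the reactant at its lowest located minimum. On that footing the calculation gives a 21.7 kcal/mol barrier at B3LYP-D3(BJ)/def2-SVP in the gas phase, in electronic energy, above the reactant at its lowest located minimum. The first single point returns a 22.5 kcal/mol barrier at B3LYP/6-31G(d)//B3LYP-D3(BJ)/def2-SVP in the gas phase, in electronic energy, above the reactant at its lowest located minimum. The single point that shares its basis set comes to a 25.9 kcal/mol barrier at M06-2X/6-31G(d)//B3LYP-D3(BJ)/def2-SVP in the gas phase, in electronic energy, above the reactant at its lowest located minimum. The last one, with a different functional and a different basis set, stands at a 25.5 kcal/mol barrier at ωB97X-D/def2-TZVP//B3LYP-D3(BJ)/def2-SVP in the gas phase, in electronic energy, above the reactant at its lowest located minimum.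

Now the two ends of the step, the open chain set against the ring. From the optimised structures themselves comes a reaction energy of -7.4 kcal/mol at B3LYP-D3(BJ)/def2-SVP in the gas phase, in electronic energy, between the reactant and the product, each at its lowest located minimum. The first single point has a reaction energy of -5.4 kcal/mol at B3LYP/6-31G(d)//B3LYP-D3(BJ)/def2-SVP in the gas phase, in electronic energy, between the reactant and the product, each at its lowest located minimum. The second has a reaction energy of -3.5 kcal/mol at M06-2X/6-31G(d)//B3LYP-D3(BJ)/def2-SVP in the gas phase, in electronic energy, between the reactant and the product, each at its lowest located minimum. The third has a reaction energy of -3.9 kcal/mol at ωB97X-D/def2-TZVP//B3LYP-D3(BJ)/def2-SVP in the gas phase, in electronic energy, between the reactant and the product, each at its lowest located minimum.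

Back to the barrier, with each single point set against the level of the geometry. In electronic energy in the gas phase, the change from B3LYP-D3(BJ)/def2-SVP to B3LYP/6-31G(d)//B3LYP-D3(BJ)/def2-SVP moves the barrier, counted from the reactant at its lowest located minimum, by 0.8 kcal/mol: the two values count as about the same. For the second single point, in electronic energy in the gas phase, the change from B3LYP-D3(BJ)/def2-SVP to M06-2X/6-31G(d)//B3LYP-D3(BJ)/def2-SVP raises the barrier, counted from the reactant at its lowest located minimum, by 4.2 kcal/mol. For the third, in electronic energy in the gas phase, the change from B3LYP-D3(BJ)/def2-SVP to ωB97X-D/def2-TZVP//B3LYP-D3(BJ)/def2-SVP raises the barrier, counted from the reactant at its lowest located minimum, by 3.8 kcal/mol.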